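`C1CC([CH:3]=[CH2:7])C1.C[C:1](=[O:4])[O:6][OH:10]`

Three bonds have to be made, C7-O10, C3-O10 and H10-O4, and two have to be broken, O10-H10 and O10-O6, in the step `C1CC([CH:3]=[CH2:7])C1.C[C:1](=[O:4])[O:6][OH:10]>>C1CC([C@H:3]2[CH2:7][O:10]2)C1.C[C:1]([OH:4])=[O:6]`. The step drawn here, read from left to right, is an epoxidation of an alkene by a peracid (the Prilezhaev reaction). On the left stands `[CH2:7]=[CH:3]C1CCC1`, a cyclobutane ring carrying a vinyl group, with peracetic acid, `C[C:1](=[O:4])[O:6][OH:10]`, whose chain runs from the carbonyl carbon C1, double-bonded to O4, through O6 to the terminal oxygen O10. On the right stand the epoxide `C1CC([C@H:3]2[CH2:7][O:10]2)C1`, the same four-membered ring now carrying an oxirane, and acetic acid, `C[C:1](=[O:6])[OH:4]`. O10 belongs to the peracid on the left and bridges C3 and C7 in the oxirane on the right. C7-C3 drops to a single bond. In the acid part, O6-C1 rises to a double bond and C1-O4 drops to a single bond. O4, the carbonyl oxygen of the peracid, is the hydroxyl oxygen of acetic acid, and O6 is its carbonyl oxygen. The alkene is monosubstituted: the cyclobutane ring stands on C3, and C7 is a methylene end. On the product side C3 is a stereocentre, drawn with a single configuration. Geometries, harmonic frequencies and energies are all computed at B3LYP-D3(BJ)/def2-SVP in the gas phase; throughout this class two molecules become two others; a reaction energy here is the product side's energy less the reactant side's, taken between the separate, relaxed molecules of the two sides. In electronic energy the reaction energy is -48.9 kcal/mol, with zero-point energy -47.3 kcal/mol: this step's correction comes to +1.6 kcal/mol. The correction is a change in zero-point energy, the energy that every vibration keeps even at absolute zero: the product side's less the reactant side's. Whatever the class, over 2,071 computed steps in which two molecules become two others, the largest with 23 non-hydrogen atoms, +1.2 kcal/mol is the median correction, and from -0.2 kcal/mol to +1.8 kcal/mol lie four in five; without a class to go by, the estimate is the electronic reaction energy plus 1.2 kcal/mol, give or take 1.4 kcal/mol. A step run backwards has the opposite correction, though, so that estimate holds only for steps like those counted. Set apart as this class, 503 counted steps show a median correction of +1.4 kcal/mol, with +1.0 kcal/mol to +1.7 kcal/mol for four in five; this step's own correction lies inside that range. The finer rule puts the reaction energy with zero-point energy of a further step of the class at its electronic reaction energy plus 1.4 kcal/mol, margin 0.4 kcal/mol, that range's farthest reach from its median; the two margins come from how far the corrections scatter; the error of the level itself is in neither. Here the rule by the count of molecules yields -47.7 kcal/mol and the calculation -47.3 kcal/mol: a gap of 0.4 kcal/mol, inside that rule's margin of 1.4 kcal/mol. With the class known, -48.9 kcal/mol plus 1.4 kcal/mol comes to -47.5 kcal/mol, which leaves 0.2 kcal/mol to the computed -47.3 kcal/mol, inside the class's margin of 0.4 kcal/mol; here the class's rule comes nearer.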